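Propene, a three-carbon alkene with a methyl group on its double bond, meets propiolic acid, a carboxylic acid that carries a terminal alkyne. The product as drawn is the isopropyl ester of that acid.

`C[CH:2]=[CH2:7].C#C[C:1](=[O:5])[OH:3]>>C#C[C:1]([O:5][CH:2](C)[CH3:7])=[O:3]`

Two bonds form, C7-H3 and C2-O5, and one bond breaks, O3-H3. The reacting atoms form a ring of six atoms at the transition state. In the calculation the reactant end of the path is one complex in which the two partners lie side by side.

Reactant end of the path, transition state, product end: in that order, the named atoms' IAO charges, at B3LYP-D3(BJ)/def2-SVP, in e: H3 0.35, 0.27, 0.15; O3 -0.45, -0.47, -0.44; C1 0.52, 0.51, 0.50; O5 -0.44, -0.48, -0.33; C2 -0.09, 0.12, 0.11; C7 -0.32, -0.45, -0.40.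

C7 is the terminal methylene carbon of propene, the one that takes up the acid hydrogen H3 and ends as a methyl group; among the named atoms C7 has become more negative by 0.13 e on the way to the transition state, more than any other. C2 is its neighbour, the inner alkene carbon that bears the methyl group and becomes the carbon attached to the ester oxygen O5; on the way to the transition state C2 has become more positive by 0.21 e: the largest such shift among the named atoms. Signs left aside, there is more charge on the named atoms at the transition state than at the reactant end of the path or at the product end.

Again reactant end, transition state, product end of the path: the Wiberg orders (IAO basis, at B3LYP-D3(BJ)/def2-SVP) of the bonds that change: C7-H3 0.04, 0.50, 0.95; C2-O5 0.00, 0.27, 0.88; O3-H3 0.78, 0.33, 0.00; C1-O3 1.12, 1.40, 1.74; C1-O5 1.73, 1.46, 1.11; C2-C7 1.92, 1.36, 1.02.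

O3 is the hydroxyl oxygen of the acid and H3 the hydrogen it holds, while O5 is drawn as the carbonyl oxygen on the same carboxyl carbon C1. For these bonds the computed orders show that at the transition state O3-H3, which breaks, has gone through 58% of its change in bond order, the most among the bonds that form or break, and C2-O5, which forms, through 31%, the least. The Wiberg orders of an atom's own changing bonds, summed at the reactant end of the path, then at the transition state, then at the product end: C7 (C7-H3 and C2-C7): 1.96, 1.86, 1.97, with its lowest value at the transition state; C2 (C2-O5 and C2-C7): 1.92, 1.63, 1.90, with its lowest value at the transition state.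

For this addition of the carboxyl group across the alkene, the calculation gives a barrier of 27.2 kcal/mol in electronic energy above the separated molecules at ωB97M-V/def2-TZVP//B3LYP-D3(BJ)/def2-SVP in the gas phase.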